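Let's begin with the ring of atoms in which the bonds change, and you find it in the drawing: `COC[N:9]=[N+:5]=[N-:6].Clc1cccc([C:7]#[CH:4])c1>>COC[n:9]1[n:5][n:6][cH:4][c:7]1-c1cccc(Cl)c1`. At the saddle point the reacting atoms form a ring of five atoms. Which five? N9, N5 and N6 come from the azide chain, C4 and C7 from the alkyne. N9 carries the methoxymethyl group, C7 carries the chlorophenyl ring, and C4 carries a hydrogen. Which bonds must form? Read across the arrow: N9-C7 forms and N6-C4 forms, two new bonds that close the ring of the product. The step drawn here, read from left to right, is a 1,3-dipolar cycloaddition of an azide to an alkyne.

Where was the saddle point found? The saddle point and the minima on both sides were optimised at B3LYP-D3(BJ)/def2-SVP, and every other level you meet today is a single point on that set of geometries. What stays open? How high is the barrier at each level, how far apart do the two sides lie, and what shift separates each single point from the geometry's own level? The setting, unless another is named: electronic energy, B3LYP-D3(BJ)/def2-SVP, the gas phase, with a barrier measured from the separated molecules.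

Begin at the geometry's own level, where the calculation finds an 11.9 kcal/mol barrier at B3LYP-D3(BJ)/def2-SVP in the gas phase, in electronic energy, above the separated molecules. Now swap the basis set and keep the rest of the name. What do you get? A single point there yields a 10.6 kcal/mol barrier at B3LYP-D3(BJ)/6-31G(d)//B3LYP-D3(BJ)/def2-SVP in the gas phase, in electronic energy, above the separated molecules. Stay with that basis set and change the functional. This single point comes to a 15.4 kcal/mol barrier at M06-2X/6-31G(d)//B3LYP-D3(BJ)/def2-SVP in the gas phase, in electronic energy, above the separated molecules. The last level brings another functional and another basis set at once, and there you read a 19.5 kcal/mol barrier at ωB97X-D/def2-TZVP//B3LYP-D3(BJ)/def2-SVP in the gas phase, in electronic energy, above the separated molecules.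

Now the other end of the step: how far apart do the two sides lie? Again you begin at the geometry's own level, with a reaction energy of -76.0 kcal/mol at B3LYP-D3(BJ)/def2-SVP in the gas phase, in electronic energy, between the separate, relaxed molecules of the two sides. The other basis set gives a reaction energy of -76.9 kcal/mol at B3LYP-D3(BJ)/6-31G(d)//B3LYP-D3(BJ)/def2-SVP in the gas phase, in electronic energy, between the separate, relaxed molecules of the two sides. The changed functional on that basis set comes to a reaction energy of -80.5 kcal/mol at M06-2X/6-31G(d)//B3LYP-D3(BJ)/def2-SVP in the gas phase, in electronic energy, between the separate, relaxed molecules of the two sides. The last level has a reaction energy of -73.8 kcal/mol at ωB97X-D/def2-TZVP//B3LYP-D3(BJ)/def2-SVP in the gas phase, in electronic energy, between the separate, relaxed molecules of the two sides.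

And the shifts? Set each single point against the geometry's own level, in the same order as before. Start with the swapped basis set: in electronic energy in the gas phase, the change from B3LYP-D3(BJ)/def2-SVP to B3LYP-D3(BJ)/6-31G(d)//B3LYP-D3(BJ)/def2-SVP lowers the barrier, counted from the separated molecules, by 1.3 kcal/mol. For the second single point, in electronic energy in the gas phase, the change from B3LYP-D3(BJ)/def2-SVP to M06-2X/6-31G(d)//B3LYP-D3(BJ)/def2-SVP raises the barrier, counted from the separated molecules, by 3.5 kcal/mol. And for the third, in electronic energy in the gas phase, the change from B3LYP-D3(BJ)/def2-SVP to ωB97X-D/def2-TZVP//B3LYP-D3(BJ)/def2-SVP raises the barrier, counted from the separated molecules, by 7.6 kcal/mol.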